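The reactant of `NC[C:9](C[CH:2]([OH:6])[CH3:8])=[O:5]>>NC[C:9](C[CH:2]=[O:6])([OH:5])[CH3:8]` carries a hydroxyl group and a ketone group, joined through one methylene carbon. C2 is the alcohol carbon: it bears the hydroxyl oxygen O6, with H6 on that oxygen, the methyl carbon C8 and one hydrogen. C9 is the ketone carbon, double-bonded to O5, and besides the methylene link it bears an aminomethyl group. The bonds that change in this step: a carbon-carbon bond forms, a hydrogen-oxygen bond forms, a carbon-carbon bond breaks, a hydrogen-oxygen bond breaks, a carbon-oxygen single bond becomes a double bond and a carbon-oxygen double bond becomes a single bond; the members of its class, steps that start from one molecule, drawn from two public data sets and recomputed here, share this pattern. The class takes in which changing bonds share an atom and leaves out all else in a structure; in size the members go up to 10 non-hydrogen atoms. C2-C8 breaks and C8-C9 forms, which places the methyl group on the ketone carbon. O6-H6 breaks and O5-H6 forms, which places the hydroxyl hydrogen on the ketone oxygen. C2-O6 rises to a double bond and C9-O5 drops to a single bond. At the saddle point the reacting atoms C2, C8, C9, O5, H6 and O6 form a ring of six atoms. The product is a hydroxy aldehyde: C2 is now an aldehyde carbon, bearing one hydrogen and the carbonyl oxygen O6, and C9 is now a tertiary alcohol carbon, bearing the new hydroxyl group and the methyl carbon C8. Both barriers count from the minimum at the reactant end of the path, at B3LYP-D3(BJ)/def2-SVP in the gas phase, with geometries and harmonic frequencies of that level; in this class one molecule passes through the saddle point. To the electronic barrier is added the change in zero-point energy, the energy that a molecule's vibrations keep even at absolute zero. This step's barrier goes from 66.7 kcal/mol in electronic energy to 62.9 kcal/mol with zero-point energy: by -3.8 kcal/mol. 162 steps of the class are counted: their median correction is -3.3 kcal/mol, and four of five run from -4.6 kcal/mol to -2.2 kcal/mol; this step's correction lies inside that range. To estimate a further step of this class, take 3.3 kcal/mol off its electronic barrier and expect to be within 1.3 kcal/mol, as for at least four in five counted steps. The rule's answer for this step is 63.4 kcal/mol, the calculated barrier 62.9 kcal/mol; they part by 0.5 kcal/mol: inside the margin.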